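`C[N+:9](=[CH2:8])[CH2-:4].C/[CH:6]=[CH:7]/C1CCC1`

The nitrogen N9 carries a methyl group and stands between two methylene ends, C8 and C4. As drawn, N9 is double-bonded to C8, N9 bears the formal positive charge, and C4 bears the formal negative one. In the other molecule a double bond joins C6 and C7; C6 carries a methyl group and C7 a cyclobutyl ring. The step as drawn is `C[N+:9](=[CH2:8])[CH2-:4].C/[CH:6]=[CH:7]/C1CCC1>>C[N:9]1[CH2:8][C@H:6](C)[C@@H:7](C2CCC2)[CH2:4]1`.

The step drawn here, read from left to right, is a 1,3-dipolar cycloaddition of an azomethine ylide to an alkene.

Partner A is `[CH2:8]=[N+:9]([CH2-:4])C`, which bears C4, C8 and N9, and partner B is `C/[CH:6]=[CH:7]/C1CCC1`, which bears C6 and C7.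

Which bonds have to change? Two bonds form, C8-C6 and C4-C7. C6-C7 drops to a single bond and C8-N9 drops to a single bond. The product `C[C@H]1CN(C)C[C@@H]1C1CCC1` holds a ring of five atoms.

What should one look for from these structures alone? The forecaster reasoned that partner A would be very reactive because neither end bears a stabilising group. The forecaster thought the alkene offers no electronic activation and that its two alkyl groups add a cost. It judged the barrier above the separated molecules by weighing these two points.

Which new bond should run ahead? The forecaster reasoned that partner A is symmetric about N9 and that any difference between the new bonds must come from the alkene. It expected C6 with its small methyl group to bond to C8 sooner. The cyclobutyl ring on C7 was expected to hold back C4-C7. C8-C6 should therefore be the bond further along at the transition state. The forecaster guessed a length for each bond to match.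

What does the saddle point look like? The optimised structure has 2.49 Å for C8-C6 and 2.48 Å for C4-C7 at the transition state. The forecast of 2.22 Å for C8-C6 proved 0.27 Å too short. The forecast of 2.36 Å for C4-C7 proved 0.12 Å too short, which counts as a hit. For scale, the path ends with C8-C6 at 1.55 Å at the product end of the path and C4-C7 at 1.56 Å.

How far has each bond come? Charges are IAO charges and bond orders are Wiberg bond orders in the IAO basis, at B3LYP-D3(BJ)/def2-SVP. The new bonds stand at a C8-C6 bond order of 0.25 at the transition state and a C4-C7 bond order of 0.25, and the alkene keeps a C6-C7 bond order of 1.64. The two forming bonds have made 23% of their change in bond order on average, and the saddle point is early. The path has a single stage, and along the path C8-C6 and C4-C7 change together. As for the relative progress of the two new bonds, the blind forecast that C8-C6 would be further along than C4-C7 at the transition state does not hold: C4-C7 and C8-C6 are about equally far along at the transition state.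

Which partner gives electrons? Partner A has given up 0.11 e of charge at the transition state, and partner B has taken up 0.11 e of charge at the transition state. On the orbital side, the gap from the HOMO of partner A to the LUMO of partner B at B3LYP-D3(BJ)/def2-SVP, 4.7 eV, is smaller than the gap from the HOMO of partner B to the LUMO of partner A at B3LYP-D3(BJ)/def2-SVP, 6.5 eV.

What does the climb cost? The setting, unless another is named: electronic energy, ωB97M-V/def2-TZVP//B3LYP-D3(BJ)/def2-SVP, the gas phase, with a barrier measured from the separated molecules. Bending each partner into shape is one part of the story: the electronic distortion energy of partner A at B3LYP-D3(BJ)/def2-SVP in the gas phase, 5.6 kcal/mol, and that of partner B, 5.8 kcal/mol, are about the same. Against this stands an electronic interaction energy of -13.9 kcal/mol between the two distorted partners at the transition state at B3LYP-D3(BJ)/def2-SVP in the gas phase.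

How high is the barrier? The calculation finds a barrier of 0.7 kcal/mol above the separated molecules, in electronic energy at ωB97M-V/def2-TZVP//B3LYP-D3(BJ)/def2-SVP in the gas phase. The same saddle point shows a barrier of 4.8 kcal/mol above the complex of the two partners, in electronic energy at ωB97M-V/def2-TZVP//B3LYP-D3(BJ)/def2-SVP in the gas phase. The blind forecast of 13.0 kcal/mol for the barrier in electronic energy above the separated molecules at ωB97M-V/def2-TZVP//B3LYP-D3(BJ)/def2-SVP in the gas phase proved 12.3 kcal/mol too high.

Where does the step end? The product side comes with a reaction energy that comes to -73.4 kcal/mol between the separate, relaxed molecules of the two sides, in electronic energy at ωB97M-V/def2-TZVP//B3LYP-D3(BJ)/def2-SVP in the gas phase.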